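`C=C[C:6]#[N+:8][O-:3].CN(c1ccccc1)[C:1]#[N:5]>>C=C[c:6]1[n:8][o:3][c:1](N(C)c2ccccc2)[n:5]1`

`FC(F)(F)[C:6]#[N+:8][O-:3].CN(c1ccccc1)[C:1]#[N:5]>>CN(c1ccccc1)[c:1]1[o:3][n:8][c:6](C(F)(F)F)[n:5]1`

One class holds both reactions shown: taken from left to right as drawn, either one is a 1,3-dipolar cycloaddition of a nitrile oxide to a cyano group.

The two reactions differ in one group, the group on C6: the vinyl member has a vinyl group there, the trifluoromethyl member a trifluoromethyl group. On the left-hand side of each member stand two molecules. One is the nitrile oxide, a chain C6, N8, O3 in which C6 is triple-bonded to N8, N8 bears a formal positive charge and O3 a formal negative charge. The other, common to both members, holds the cyano group, with C1 triple-bonded to N5 and also bonded to a nitrogen that bears a methyl and a phenyl group. On the right-hand side stands one molecule, with a five-membered ring running C6, N8, O3, C1, N5 and closing back onto C6. The right-hand side has two bonds that the left-hand side has not: C6-N5 forms, and O3-C1 forms. No bond breaks as drawn: the pairs C6-N8, N8-O3 and N5-C1 remain bonded as ring bonds, the triple bonds of C6-N8 and N5-C1 are gone, and so are the formal charges on N8 and O3. On both sides the changed group is bonded directly to C6, an atom whose bonds change: on the left-hand side C6 is the carbon end of the nitrile oxide, on the right-hand side the ring carbon that holds the new bond C6-N5. From that ring carbon, the new bond O3-C1 lies two ring bonds off in either direction around the ring.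

A reaction energy is, for both members, the difference between the separate, relaxed molecules of the two sides, left-hand side subtracted from right-hand side; reactants and products keep the structures optimised at B3LYP-D3(BJ)/def2-SVP, where their harmonic frequencies are computed as well; only the kind of energy changes; level and medium stay B3LYP-D3(BJ)/def2-SVP and the gas phase; reaction energies are ranked with their signs, the more negative being the lower, and not ranked at 1.0 kcal/mol or less apart; in the free energies the temperature is 298.15 K and each molecule is an ideal gas at 1 atm; a product that is one molecule has less free motion than the two reactants had, and only the free energy counts that loss of entropy.

The vinyl member's reaction energy in electronic energy amounts to -61.0 kcal/mol, the trifluoromethyl member's to -64.6 kcal/mol, so that the trifluoromethyl member lies 3.6 kcal/mol lower.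

In free energy, -42.8 kcal/mol is computed as the reaction energy of the vinyl member, -46.0 kcal/mol as that of the trifluoromethyl member; the difference comes to 3.2 kcal/mol, and the lower value belongs to the trifluoromethyl member.

The difference, the trifluoromethyl member's reaction energy less the vinyl member's, is what a formal exchange would cost or give: the trifluoromethyl member's reaction forwards together with the vinyl member's backwards.

The shifts from electronic energy to free energy are +18.2 kcal/mol (the vinyl member) and +18.6 kcal/mol (the trifluoromethyl member); the difference between the two changes by 0.4 kcal/mol, from -3.6 kcal/mol to -3.2 kcal/mol.

The count for this class covers 60 pairs built from 45 reactions: this change of the kind of energy shifts a reaction energy by 17.7 kcal/mol and the difference within a pair by 0.5 kcal/mol, median sizes; in eight pairs out of ten the difference changes by at most 1.3 kcal/mol; a lower member can be named in electronic energy in 39 pairs: in free energy the same member is lower in 31, the other in none, and the call is too close in 8; that count includes this pair.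

Given a further pair from this class, take the difference in free energy to be its value in electronic energy: within 1.3 kcal/mol of that value eight times out of ten; the ranking is kept in 31 of 39 ranked pairs; single reaction energies are shifted at least twice as much, 17.7 kcal/mol against 0.5 kcal/mol in the median; whether the harmonic treatment is right in itself, these counts do not say.

This pair: a change of 0.4 kcal/mol in the difference, within the 1.3 kcal/mol that covers eight pairs in ten; in electronic energy as in free energy, the lower reaction energy belongs to the trifluoromethyl member.

How often such an estimate holds was counted on some computed cases of the class; for further cases it may hold less often.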